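In `C[C:5](C)=[O+:6][O-:4].C1CC1C[NH2:8]>>C[C:5](C)([O:6][OH:4])[NH:8]CC1CC1`, C5-N8 forms, O4-H8 forms, N8-H8 breaks, and C5-O6 drops to a single bond. The step drawn here, read from left to right, is an addition of an N-H bond across a carbonyl oxide. Partner A is `C[C:5](C)=[O+:6][O-:4]`, which bears O4, C5 and O6, and partner B is `[NH2:8]CC1CC1`, which bears N8 and H8.

Start with what sits around the reacting atoms. C5 carries two methyl groups and is doubly bonded to O6, which has the formal plus charge. O4, bonded to O6, has the formal minus charge. Partner B has a three-membered carbon ring on a methylene group. That methylene group is bonded to N8, and N8 holds H8. In the product, C5 carries N8, O6 and both methyl groups, and the former H8 sits on O4.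

The nitrogen has to reach C5, and H8 has to travel over to O4. Does all this happen in one go, or is there a stop on the way? Does the hydrogen move while the new carbon-nitrogen bond is being made? Which partner hands over electrons, and what does each pay to get into shape?

The path runs in one stage. The optimised structure at the top of the path has lengths of 2.12 Å for C5-N8 and 1.92 Å for O4-H8 and 1.04 Å for N8-H8 at the transition state. To say how far each bond has come, one scale is needed: by bond order is meant the Wiberg bond order in the IAO basis, by charge the IAO charge, at B3LYP-D3(BJ)/def2-SVP. Here C5-N8 has covered 31% of the way to its product bond order at the transition state, and O4-H8 has covered 7% of the way to its product bond order. For the bond that breaks, N8-H8 has covered 8% of the way to its product bond order. Along the path O4-H8 lags behind C5-N8, and along the path O4-H8 and N8-H8 change together. Where between the two ends does this structure lie? The saddle point is early.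

Which way do the electrons go? Partner B has given up 0.19 e of charge at the transition state, and partner A has taken up 0.19 e of charge at the transition state. On the orbital side, the gap from the HOMO of partner A to the LUMO of partner B at B3LYP-D3(BJ)/def2-SVP, 7.5 eV, is larger than the gap from the HOMO of partner B to the LUMO of partner A at B3LYP-D3(BJ)/def2-SVP, 4.7 eV.

Now for the energies: unless something else is named, an energy here is a free energy (low modes after Grimme, 1 M) at ωB97M-V/def2-TZVP on geometries from B3LYP-D3(BJ)/def2-SVP in the gas phase and a barrier is counted from the complex of the two partners. Bending the partners into shape takes 12.4 kcal/mol of electronic energy to distort partner A into its transition-state shape at B3LYP-D3(BJ)/def2-SVP in the gas phase. Partner B needs 1.8 kcal/mol of electronic energy to distort partner B into its transition-state shape at B3LYP-D3(BJ)/def2-SVP in the gas phase. Against that cost stands an electronic interaction energy of -23.9 kcal/mol between the two distorted partners at the transition state at B3LYP-D3(BJ)/def2-SVP in the gas phase.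

How high is the climb? The calculation has a 5.6 kcal/mol barrier at ωB97M-V/def2-TZVP//B3LYP-D3(BJ)/def2-SVP in the gas phase, in free energy (low modes after Grimme, 1 M), above the complex of the two partners. The step closes with a -29.2 kcal/mol reaction energy at ωB97M-V/def2-TZVP//B3LYP-D3(BJ)/def2-SVP in the gas phase, in free energy (low modes after Grimme, 1 M), between the minima at the two ends of the path.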